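Start with the groups at the reacting atoms, and read them off this drawing: `C[N+:6](C)([CH2:4][CH3:9])[CH-:1][c:3]1ccccn1>>[CH2:9]=[CH2:4].C[N:6](C)[CH2:1][c:3]1ccccn1`. What sits on the nitrogen N6? Two methyl groups, and an ethyl group bound through C4. And on C1, the carbon next to N6? A pyridine ring, attached through C3, the ring carbon beside the ring nitrogen. Where do you find H9? On C9, the terminal carbon of that ethyl group.

The step drawn here, read from left to right, is an alpha',beta elimination of a free ammonium ylide over five centres, the ylide carbon taking the beta hydrogen, giving an alkene and a tertiary amine.

On the left you have one molecule, `[CH3:9][CH2:4][N+:6](C)(C)[CH-:1][c:3]1ccccn1`, in which N6 bears a formal positive charge and C1 a formal negative charge. On the right you have two molecules, and neither bears a formal charge. One is ethene, `[CH2:9]=[CH2:4]`, built from C9 and C4. The other is the tertiary amine `C[N:6](C)[CH2:1][c:3]1ccccn1`, which holds N6, C1 and the pyridine ring. What is new on the product side? The H9-C1 bond forms, and you now count two hydrogens on C1. What is gone? The H9-C9 bond breaks, and the C4-N6 bond breaks, which parts the two carbons C4 and C9 from the amine. Between those two carbons, the C9-C4 bond rises to a double bond.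

A reaction energy here is the product side's energy less the reactant side's, taken between the separate, relaxed molecules of the two sides; the class is one in which one molecule becomes two; a single level serves throughout, B3LYP-D3(BJ)/def2-SVP in the gas phase, for geometries and harmonic frequencies too. The correction of this step is -3.6 kcal/mol: its reaction energy is -13.3 kcal/mol in electronic energy and -16.9 kcal/mol with zero-point energy. Every vibration keeps some energy even at absolute zero, its zero-point energy; where one molecule splits, some of its vibrations turn into translation and rotation of the two parts, which takes from the product side's zero-point energy. Whatever the class, over 8,144 computed steps in which one molecule becomes two, the largest with 24 non-hydrogen atoms, around a median of -3.8 kcal/mol, four in five of the corrections lie from -5.0 kcal/mol to -2.4 kcal/mol; a step of an unknown class can go by this: take 3.8 kcal/mol off its electronic reaction energy, give or take 1.4 kcal/mol. Narrowed to this class (34 counted steps) the median correction is -3.4 kcal/mol and four in five fall between -3.7 kcal/mol and -3.0 kcal/mol; this step lies inside that range. The class's rule gives a further step's reaction energy with zero-point energy as its electronic reaction energy less 3.4 kcal/mol, give or take 0.4 kcal/mol (how far that range reaches from its median); both margins are on the correction between the two kinds of energy, neither on the level's own error. For this step the count of molecules alone leads to -17.1 kcal/mol, the calculation to -16.9 kcal/mol: a gap of 0.2 kcal/mol, inside the count's margin of 1.4 kcal/mol. The class's rule, worked likewise: -13.3 kcal/mol less 3.4 kcal/mol gives -16.7 kcal/mol, 0.2 kcal/mol from the computed -16.9 kcal/mol, inside the class's margin of 0.4 kcal/mol; on this step neither rule is the closer.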